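Take the step on the board, `N#CC[N:7]=[N+:4]=[N-:3].CCOC[C:2]#[CH:5]>>CCOC[c:2]1[n:7](CC#N)[n:4][n:3][cH:5]1`, and look at what sits on the reacting atoms. In the left-hand molecule you have three nitrogens in a row, N7, N4 and N3, with a formal plus on N4 and a formal minus on N3. N7 carries a methylene group, and that methylene group carries the cyano group. N3 carries nothing else. In the right-hand molecule you have C2 and C5 joined by a triple bond. C5 bears its hydrogen, and C2 bears a methylene group that leads through an oxygen to an ethyl group.

As drawn, from left to right, this step is a 1,3-dipolar cycloaddition of an azide to an alkyne.

Now read across to the right of the arrow. Two bonds form, N7-C2 and N3-C5. The product holds a five-membered ring. Its atoms are C2, N7, N4, N3 and C5, and the formal charges on N4 and N3 are gone. The hydrogen stays on C5. The cyanomethyl group on N7 and the ethoxymethyl group on C2 end up on neighbouring ring atoms, as you can check from the labels. Every atom of both molecules is still there on the right of the arrow.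

Before we walk along the path, you need two conventions: energies are given in electronic energy at B3LYP-D3(BJ)/def2-SVP in the gas phase and a barrier is counted from the complex of the two partners, unless something else is named. Also, the bond orders are of Wiberg's kind, in the IAO basis and the charges are IAO charges.

Now the path itself. The path has a single stage. Where does the transition state lie? 29% of the stretch of the path in which the bonds change lies before the transition state. Judged by how far the bond changes have come at the transition state, 21% on average (under 40% early, over 60% late), the transition state is early; the per cent of the stretch says where it lies on the way, which is another measure. How high does it stand? The climb comes out as a barrier of 17.5 kcal/mol in electronic energy above the complex of the two partners at B3LYP-D3(BJ)/def2-SVP in the gas phase. Beside it stands a barrier of 22.0 kcal/mol in electronic energy above the complex of the two partners at ωB97M-V/def2-TZVP//B3LYP-D3(BJ)/def2-SVP in the gas phase.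

Now put your eye on N7 and C2, and on N3 and C5. What do the two new bonds look like further along the path? Once 49% of the stretch of the path in which the bonds change lies behind, the electronic energy at B3LYP-D3(BJ)/def2-SVP in the gas phase has come to 10.7 kcal/mol above the complex of the two partners; N7-C2 measures 2.00 Å (bond order 0.51), N3-C5 measures 1.94 Å (0.61).

Stay with C2 and C5, the two carbons that each take on a nitrogen. And how do those bonds stand close to the end of the stretch? Once 96% of that stretch lies behind, the energy has come to -57.2 kcal/mol; N7-C2 measures 1.47 Å (bond order 1.13), N3-C5 measures 1.42 Å (1.25).

From the point at 96% of that stretch the energy has 12.1 kcal/mol yet to fall to the minimum at the product end of the path. For the step as a whole, you get a -69.3 kcal/mol reaction energy in electronic energy between the minima at the two ends of the path at B3LYP-D3(BJ)/def2-SVP in the gas phase.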